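`N#Cc1cc[c:9]([N+:8]#[C-:6])cc1`

Take the two bonds at stake, C9-C6 to be made and C9-N8 to be broken, and read them off the reaction as drawn: `N#Cc1cc[c:9]([N+:8]#[C-:6])cc1>>N#Cc1cc[c:9]([C:6]#[N:8])cc1`. As drawn, from left to right, this step is a rearrangement of an isocyanide to a nitrile.

What are you looking at on the left? The molecule is para-isocyanobenzonitrile, a benzene ring of six carbons that carries two groups on opposite corners. One of them is a cyano group, joined to the ring through its carbon. The other is the isocyano group, joined to the ring through its nitrogen, and that is the group to watch. Which atoms belong to it? N8 is the atom attached to the ring carbon C9, and C6 is the terminal atom, linked to N8 by a triple bond. As drawn, N8 carries a formal positive charge and C6 a formal negative charge, so the molecule as a whole is neutral. And what does C9 bear? It has N8 and two ring neighbours, each of them a carbon with one hydrogen.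

Now the change. C9-N8 breaks and C9-C6 forms, so the two-atom unit stays on C9 and is attached by its other end. The triple bond between the carbon and the nitrogen of that unit stands on both sides of the arrow. What about the far side of the ring? The cyano group opposite C9 and the ring hydrogens stand untouched from left to right. On the right is terephthalonitrile: the new C9-C6 bond ties C6 to the ring, C9 bears carbon where it bore nitrogen, and N8 is now the terminal atom, with no formal charge on it or on C6.

Both barriers are electronic energies in the gas phase, counted from the reactant at its lowest located minimum, on geometries from B3LYP-D3(BJ)/def2-SVP. From B3LYP/def2-SVP to B3LYP-D3(BJ)/def2-SVP this step's barrier goes from 42.2 kcal/mol to 42.4 kcal/mol: by +0.2 kcal/mol. Eight of ten of the 192 steps of its class computed alike show a move between -0.1 kcal/mol and +0.4 kcal/mol, with a median of +0.2 kcal/mol: this step lies inside that span. The class's median move, +0.2 kcal/mol, is small: what counts on a next step of this class computed alike is the allowance: the barrier at B3LYP/def2-SVP with the median added came within 0.3 kcal/mol of the barrier at B3LYP-D3(BJ)/def2-SVP in eight of ten or more of these steps. For this step too the sum came within the allowance: 42.4 kcal/mol, 0.0 kcal/mol from its barrier at B3LYP-D3(BJ)/def2-SVP.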